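Three bonds have to change in `C[C:7](CCC#N)([CH3:2])[N+:3](=[O:5])[O-:8]>>C[C:7](CCC#N)=[CH2:2].[N:3](=[O:5])[OH:8]`: H2-O8 forms, while H2-C2 and C7-N3 break. As drawn, from left to right, this step is a five-centre loss of nitrous acid from a nitroalkane. What are you looking at on the left? One molecule, `C[C:7]([CH3:2])(CCC#N)[N+:3](=[O:5])[O-:8]`, whose C7 bears four groups: the nitro group through N3, the methyl carbon C2 that carries H2, a second methyl group, and a two-carbon chain ending in the cyano group. The nitro group is drawn with a positive charge on N3, a double bond to O5 and a single bond to O8, which carries the negative charge. Which atom takes up H2? O8, the negatively charged oxygen. Notice how you can trace the reacting atoms as a chain of five: O8 to N3, N3 to C7, C7 to C2, C2 to H2. And what do you find on the right? Two molecules. C2-C7 rises to a double bond in the alkene `[CH2:2]=[C:7](C)CCC#N`, and C2 is now a methylene end. O8 bears the former H2 in `[O:5]=[N:3][OH:8]`, neutral nitrous acid, with the charges of N3 and O8 gone. On geometries from B3LYP-D3(BJ)/def2-SVP throughout: electronic energies in the gas phase, with barriers from the reactant at its lowest located minimum. 43.0 kcal/mol at B3LYP-D3(BJ)/def2-SVP, 45.7 kcal/mol at ωB97M-V/def2-TZVP: this step's barrier moves by +2.7 kcal/mol between the two. The median move among 94 steps of its class computed alike is +3.1 kcal/mol; eight of ten moves range from +2.5 kcal/mol to +4.5 kcal/mol: this step lies inside that span. For a next step computed alike expect the barrier at ωB97M-V/def2-TZVP within 1.4 kcal/mol of its barrier at B3LYP-D3(BJ)/def2-SVP plus the class's median: eight of ten or more of the steps counted came within the allowance. This step's own barriers, 43.0 kcal/mol at B3LYP-D3(BJ)/def2-SVP and 45.7 kcal/mol at ωB97M-V/def2-TZVP, differ by 2.7 kcal/mol; counting the median in, the sum is 46.1 kcal/mol, the distance 0.4 kcal/mol: within the allowance. None of the 94 steps counted is this step.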